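The problem as set: the reaction is `C[CH2:5][O:6][CH2:1][O:9]C(N)O>>C[CH2:5][O:9]C(N)O.[O:6]=[CH2:1]`, in which an acetal-type chain gives up formaldehyde and leaves an ethyl ether. How high is the barrier, and which of the two bonds at the ethyl carbon, C5-O6 or C5-O9, is further along at the transition state? On the convention wanted, energies are given in electronic energy at B3LYP-D3/TZVP in the gas phase, unless something else is named, and a barrier is counted from the reactant as the data set optimised it on its own. The energies are the RGD1 data set's own, at B3LYP-D3/TZVP; the set assigned the saddle point to this reaction with a trained classifier and reports no path followed from it at a DFT level; bond orders and charges are ours, at B3LYP-D3(BJ)/def2-SVP on the data set's geometries.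

Solution. Read the structures before anything else. In the reactant `C[CH2:5][O:6][CH2:1][O:9]C(N)O` the ethyl methylene C5 is bonded to O6, O6 to the methylene C1, and C1 to O9, which carries the carbon bearing the amino and hydroxyl groups. In the products `C[CH2:5][O:9]C(N)O` and `[CH2:1]=[O:6]`, C5 is bonded to O9, and C1 and O6 are the carbonyl pair of formaldehyde. So C5-O9 forms, C5-O6 breaks and C1-O9 breaks, while C1-O6 rises to a double bond. The four reacting atoms C5, O6, C1 and O9 make a four-membered ring at the transition state, with the ethyl carbon held between two oxygens.

What would such a step cost? The forecaster reasoned that handing an alkyl carbon from one oxygen to another inside so small a ring should force a bent arrangement at C5, remote from the straight line that displacement at a saturated carbon would want. It thought that O9 would be a weak attacker on C5. The forecaster judged that the growing carbonyl should repay O6 for giving up C5, so that the cost would stay below that of a plain heterolysis. It expected a high barrier all the same.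

The calculation gives a 68.6 kcal/mol barrier in electronic energy at B3LYP-D3/TZVP in the gas phase (above the reactant as the data set optimised it on its own). Set against that, the blind forecast of 46.0 kcal/mol for the barrier in electronic energy at B3LYP-D3/TZVP in the gas phase (above the reactant as the data set optimised it on its own) came out 22.6 kcal/mol too low. The two sides differ by a reaction energy of 14.0 kcal/mol in electronic energy at B3LYP-D3/TZVP in the gas phase (between the molecules of the two sides, each as the data set optimised it on its own). For the way back, putting formaldehyde into the ether, the calculation gives a reverse barrier of 54.6 kcal/mol in electronic energy at B3LYP-D3/TZVP in the gas phase (above the separate products, each as the data set optimised it on its own).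

Now the geometry at C5. The forecaster expected the breaking bond to O6 to be stretched but still present, and it expected the forming bond to O9 to be the longer of the two. The saddle point has lengths of 2.14 Å for C5-O9 and 2.30 Å for C5-O6 and 1.49 Å for C1-O9 at the transition state. For the forming bond, the forecast of 2.12 Å for C5-O9 came out 0.02 Å too short, which counts as a hit. For the breaking bond, the forecast of 2.02 Å for C5-O6 came out 0.28 Å too short. On the two lengths side by side, C5-O6 at the transition state, 2.30 Å, is longer than C5-O9, 2.14 Å. The forecaster's guess that the forming bond would be the longer did not hold.

Lengths of a forming and a breaking bond are awkward to weigh against each other, and bond orders serve for that; by bond order is meant the Wiberg bond order in the IAO basis, by charge the IAO charge, at B3LYP-D3(BJ)/def2-SVP on the data set's geometries. The ethyl carbon has a bond order of 0.35 for C5-O9 at the transition state and a bond order of 0.34 for C5-O6. On how far each has come: C5-O9 has made 36% of its change in bond order, and C5-O6 has made 63% of its change in bond order. The formaldehyde end of the ring shows a bond order of 0.82 for C1-O9 and a bond order of 1.17 for C1-O6. On the ring as a whole, on average the three forming and breaking bonds stand at 39% of their change in bond order. The oxygen that C5 is leaving carries -0.60 e on O6, and the one it is joining -0.39 e on O9.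

The answer: a barrier of 68.6 kcal/mol in electronic energy at B3LYP-D3/TZVP in the gas phase (above the reactant as the data set optimised it on its own); C5-O6 further along than C5-O9 at the transition state.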